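The forecaster could see the two drawn molecules, the ring they end up in, the list of bonds that change and the method to be used. It could see no energy, no distance and no optimised geometry. So what does the drawing alone say?

To fix the names, partner A is `[CH2:2]=[N+:7]([O-:5])CC`, which bears C2, O5 and N7, and partner B is `[CH:4]#[C:6]C(F)(F)F`, which bears C4 and C6. In partner A the methylene carbon C2 is doubly bonded to the positively charged N7, which carries an ethyl group and the negatively charged O5. In partner B the triple bond joins C6, which carries the trifluoromethyl group, to C4, which carries a hydrogen. The whole change is `CC[N+:7](=[CH2:2])[O-:5].FC(F)(F)[C:6]#[CH:4]>>CC[N:7]1[CH2:2][C:6](C(F)(F)F)=[CH:4][O:5]1`. Two bonds form: C2-C6 is a new bond, and O5-C4 closes the ring. C2-N7 drops to a single bond, and C6-C4 drops to a double bond. The product `CCN1CC(C(F)(F)F)=CO1` is a ring of five atoms with the trifluoromethyl group on the ring carbon next to the methylene group.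

From these structures the forecaster reasoned that the trifluoromethyl group would pull electrons away from the triple bond and make partner B a good electrophile. It mistook the carbon end of partner A for the nucleophilic end, which in a nitrone like this is the oxygen, so it expected the carbon-carbon bond to be the shorter of the two forming bonds at the saddle point and the oxygen-carbon bond to be the longer. On the barrier, the forecaster argued that a narrowed frontier-orbital gap should keep the electronic cost low. It expected that counting in free energy would add a penalty for tying the two fragments together. It also judged that an unhindered methylene end and a linear alkyne should cost little extra. On the look of the saddle point, the forecaster pictured bond orders still small and an alkyne that would only have begun to bend, so it guessed an early transition state.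

Now to the calculation, geometry first. The reacting atoms form a ring of five atoms at the saddle point. For the carbon-carbon contact the optimised structure has a C2-C6 distance of 2.22 Å at the transition state. On that distance, the forecast of 2.20 Å for C2-C6 was 0.02 Å too short, which counts as a hit. The oxygen end comes next, and there the same structure shows an O5-C4 distance of 2.07 Å. The forecast of 2.40 Å for O5-C4 was 0.33 Å too long. For reference, the finished ring has a C2-C6 distance of 1.51 Å at the product end of the path and an O5-C4 distance of 1.34 Å.

How far have the bonds come at that point? A word on conventions: charges are IAO charges and bond orders are Wiberg bond orders in the IAO basis, at B3LYP-D3(BJ)/def2-SVP. By that count, the bond order of C2-C6 at the transition state, 0.31, and that of O5-C4, 0.34, are about the same. Measured against the product, the two forming bonds have made 29% of their change in bond order on average at the transition state. The old multiple bonds can be read the same way: the saddle point keeps a bond order of 1.43 for C2-N7 and a bond order of 2.47 for C6-C4. As for where the saddle point lies on the path, the blind forecast that the transition state would be early holds: the saddle point is early.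

Which way do the electrons move? Among the frontier orbitals, the gap from the HOMO of partner A to the LUMO of partner B at B3LYP-D3(BJ)/def2-SVP, 5.8 eV, is smaller than the gap from the HOMO of partner B to the LUMO of partner A at B3LYP-D3(BJ)/def2-SVP, 8.2 eV. In the charges, partner A has given up 0.11 e of charge at the transition state.

What remains is the height of the climb. For all energies, the level is ωB97M-V/def2-TZVP//B3LYP-D3(BJ)/def2-SVP in the gas phase and the energies are given in free energy (low modes after Grimme, 1 atm), unless something else is named; a barrier is counted from the complex of the two partners. The cost of bending the two molecules into shape can be split off from what they get back from each other: the 10.2 kcal/mol of electronic energy to distort partner A, the 9.7 kcal/mol of electronic energy to distort partner B and the electronic interaction energy of -18.6 kcal/mol between them add up to the barrier of 1.3 kcal/mol in electronic energy above the separated molecules at B3LYP-D3(BJ)/def2-SVP in the gas phase. The ring closure itself comes with a reaction energy of -46.4 kcal/mol in free energy (low modes after Grimme, 1 atm) between the minima at the two ends of the path at ωB97M-V/def2-TZVP//B3LYP-D3(BJ)/def2-SVP in the gas phase. The calculation gives a barrier of 14.8 kcal/mol in free energy (low modes after Grimme, 1 atm) above the complex of the two partners at ωB97M-V/def2-TZVP//B3LYP-D3(BJ)/def2-SVP in the gas phase. Set against that number, the blind forecast of 18.0 kcal/mol for the barrier in free energy (low modes after Grimme, 1 atm) above the complex of the two partners at ωB97M-V/def2-TZVP//B3LYP-D3(BJ)/def2-SVP in the gas phase was 3.2 kcal/mol too high.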